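Take the step as drawn, `C1CC(CC[S@H+:2][SiH2-:5])C1>>C1CC(CC[S:2][SiH3:5])C1`, and look at what sits on the reacting atoms. As drawn, from left to right, this step is a shift of a hydrogen from sulfur to silicon in the Lewis adduct of a silylene with a single thiol molecule, the second half of the insertion into the S-H bond, computed in the gas phase. What does S2 carry on the left? It has three partners, H2, Si5 and a methylene group, and it bears a formal positive charge. And Si5? It holds two hydrogens besides H2's future place, and it bears a formal negative charge. A second methylene group links the first to a ring of four carbon atoms. What stands on the right? A neutral sulfide that carries a silyl group. Which bonds differ between the two sides? Si5-H2 is the new bond on the product side, and S2-H2 is gone. What is at the reacting atoms on that side? S2 has two partners, Si5 and the methylene group, and Si5 has three hydrogens, the former H2 among them; neither atom has a formal charge. Electronic energies in the gas phase are used throughout; the two levels differ in how the energy is computed, not in the structures: the geometries are those of B3LYP-D3(BJ)/def2-SVP; by reaction energy is meant the difference between the reactant and the product, each at its lowest located minimum. This step's reaction energy is -43.5 kcal/mol at B3LYP-D3(BJ)/def2-SVP and -44.4 kcal/mol at ωB97M-V/def2-TZVP, a shift of -0.9 kcal/mol. For this class (141 counted steps), the shift has its median at -1.7 kcal/mol; -2.5 kcal/mol to -0.9 kcal/mol holds eight of ten; among those counted, this step lies at the upper end of that span. On a further step of the class, the reaction energy at ωB97M-V/def2-TZVP is estimated as the one at B3LYP-D3(BJ)/def2-SVP less 1.7 kcal/mol, usually to within 0.8 kcal/mol, that span's farthest reach from its median; what the margin covers is the shift's spread among the counted steps, not the error of either level. Applied to this step, the rule turns -43.5 kcal/mol into -45.2 kcal/mol (less 1.7 kcal/mol), against -44.4 kcal/mol at ωB97M-V/def2-TZVP; the two values lie 0.8 kcal/mol apart, inside the margin; the rule aside, 0.9 kcal/mol separates the value at B3LYP-D3(BJ)/def2-SVP from the value at ωB97M-V/def2-TZVP.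

How often such an estimate holds was counted on some computed cases of the class; for further cases it may hold less often.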